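What could the forecaster see? Only the drawn structures, the two bonds that change, and the question asked. It had no number from any calculation. I start in the same place.

The reactant is `N#C[C@H](N)CN`. With labels the step is `N#C[C@@H:7](CN)[NH2:5]>>N#C[C-:7](CN)[NH3+:5]`. C7 carries a cyano group, an aminomethyl group, the amino nitrogen N5 and the hydrogen H7. C7-H7 breaks. N5-H7 forms. C7 and N5 are bonded to each other, so the three reacting atoms close a ring of three atoms at the transition state. The product is `N#C[C-:7]([NH3+:5])CN`. As drawn, it has a negative formal charge on C7 and a positive one on N5, side by side.

Now the forecast. The forecaster reasoned that a hydrogen moving between two directly bonded atoms would have to squeeze through a very tight angle. It reasoned that such a shift should be intrinsically costly. The forecaster thought the cyano group would spread the negative charge on C7 somewhat. It expected that help to be insufficient with nothing around the molecule to support separated charges. The forecaster concluded that the product should lie high above the reactant. From that it inferred that the transition state would be late and would look like the charged product. The forecaster pictured H7 with a stretched bond to C7, and it expected H7 to sit somewhat closer to N5. For the barrier the forecaster combined the expected cost of the small ring with the expected climb to the product.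

Next, the calculation. I take geometry to begin with. At the start the calculation gives C7-H7 at 1.11 Å at the reactant end of the path. The saddle point shows 1.17 Å for N5-H7 and 1.38 Å for C7-H7 at the transition state. At the far end it gives N5-H7 at 1.02 Å at the product end of the path.

How far have the bonds changed at the saddle point? A convention is needed here: bond orders are Wiberg bond orders in the IAO basis and charges are IAO charges, at B3LYP-D3(BJ)/def2-SVP. The calculation finds N5-H7 with a bond order of 0.50 at the transition state and C7-H7 with a bond order of 0.35. On the average of both, the two forming and breaking bonds have made 59% of their change in bond order on average. The calculation also gives a synchronicity of 0.95 at the transition state, and along the path the bonds change in one stage.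

Where does the charge go? The reactant has C7 with a charge of -0.02 e at the reactant end of the path and H7 with a charge of 0.15 e. The saddle point has C7 with a charge of -0.23 e at the transition state and H7 with a charge of 0.33 e.

Now the energies. One convention for them: what follows is electronic energy at ωB97M-V/def2-TZVP on geometries from B3LYP-D3(BJ)/def2-SVP in the gas phase wherever nothing else is named, with each barrier counted from the minimum at the reactant end of the path. The calculation gives a 67.8 kcal/mol barrier in electronic energy above the minimum at the reactant end of the path at ωB97M-V/def2-TZVP//B3LYP-D3(BJ)/def2-SVP in the gas phase. For the whole step it gives a reaction energy of 40.6 kcal/mol in electronic energy between the minima at the two ends of the path at ωB97M-V/def2-TZVP//B3LYP-D3(BJ)/def2-SVP in the gas phase.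

I go through the guesses one at a time. On the forming bond, the blind forecast of 1.28 Å for N5-H7 at the transition state came out 0.11 Å too long, which counts as a hit. On the breaking bond, the forecast of 1.42 Å for C7-H7 came out 0.04 Å too long, which counts as a hit. On the look of the saddle point, the blind forecast that the transition state would be late does not hold: this is a central transition state. On the height, the blind forecast of 62.0 kcal/mol for the barrier in electronic energy above the minimum at the reactant end of the path at ωB97M-V/def2-TZVP//B3LYP-D3(BJ)/def2-SVP in the gas phase came out 5.8 kcal/mol too low.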